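`C/[CH:2]=[N+:9](/C)[O-:6].FC[C:8]#[CH:5]>>C[C@H:2]1[N:9](C)[O:6][CH:5]=[C:8]1CF`

`C=C/[CH:2]=[N+:9](/C)[O-:6].FC[C:8]#[CH:5]>>C=C[C@@H:2]1[N:9](C)[O:6][CH:5]=[C:8]1CF`

The pair shown is made of two reactions of a single class: each time, from left to right as drawn, a 1,3-dipolar cycloaddition of a nitrone to an alkyne.

Same in both members: the alkyne partner, with terminal carbon C5 and internal carbon C8, which carries the fluoromethyl group. Also the same is the nitrone frame, where C2 is double-bonded to N9, and N9 carries O6 and a methyl group of its own, with a positive formal charge on N9 and a negative one on O6. Left-hand side, each time: nitrone and alkyne as two separate molecules. Right-hand side, each time: one molecule with a five-membered ring running C2, C8, C5, O6, N9. Two bonds are new on the right: C2-C8 forms and O6-C5 forms. C2-N9 drops to a single bond, and C8-C5 drops to a double bond. The formal charges on N9 and O6 are gone. No pair of atoms joined on the left-hand side comes apart. The one change from member to member is the group on C2: a methyl group in the methyl member, a vinyl group in the vinyl member. On both sides it sits directly on an atom whose bonds change. On the left, C2 is the doubly bonded nitrone carbon, bearing the group and a hydrogen. On the right, C2 is a ring carbon with four single bonds: to the group, a hydrogen, N9 and C8.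

The reaction energies compared are electronic ones, from the single level B3LYP-D3(BJ)/def2-SVP; lower means further towards the negative; at 1.0 kcal/mol or less apart, two reaction energies are too close to call; structures are not part of the comparison: reactants and products are the gas-phase ones in both media; one definition serves both members: right-hand side less left-hand side, taken between the separate, relaxed molecules of the two sides.

In the gas phase, -51.7 kcal/mol is computed as the reaction energy of the methyl member, -46.1 kcal/mol as that of the vinyl member, so that the methyl member lies 5.6 kcal/mol lower.

Taken in a conductor-like polarizable continuum model of toluene, the reaction energy is -48.8 kcal/mol in the methyl member's case and -43.2 kcal/mol in the vinyl member's, so that the methyl member lies 5.6 kcal/mol lower.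

Subtracting the methyl member's reaction energy from the vinyl member's gives the energy of a formal exchange: the vinyl member's reaction forwards, the methyl member's backwards.

On going from the gas phase to the conductor-like model of toluene the reaction energy of the methyl member shifts by +2.9 kcal/mol, the one of the vinyl member by +2.9 kcal/mol; the difference is +5.6 kcal/mol both times: unchanged to the tenth.

For this class the count runs over 482 pairs, which draw on 461 reactions: signs aside, the median is 2.9 kcal/mol for a reaction energy's shift and 0.2 kcal/mol for a difference's change, and 0.5 kcal/mol bounds the change in eight pairs out of ten; ranking is possible in the gas phase for 315 pairs: in the conductor-like model of toluene the ranking comes out the same in 299, opposite in none, too close to call in 16; this pair is one of the pairs counted for the class.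

Looking ahead to the next pair of this class, the difference in the gas phase is kept as the estimate in the conductor-like model of toluene, with 0.5 kcal/mol either way covering eight cases out of ten; of the 315 ranked pairs the ranking survives in 299; single reaction energies are shifted at least twice as much, 2.9 kcal/mol against 0.2 kcal/mol in the median; the 0.5 kcal/mol reflects how the differences scatter, not how accurate the continuum model is.

In this pair the difference is the same to the tenth at both settings, within the rule's 0.5 kcal/mol; in the gas phase as in the conductor-like model of toluene, the lower reaction energy belongs to the methyl member.

How often such an estimate holds was counted on some computed cases of the class; for further cases it may hold less often.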